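Student: If I put a methyl group on the carbon that receives the migrating formyl group, what does that do to the barrier?

Look at what the drawings show. The methyl member is `C/[C:6](O)=[C:2](/N)[CH2:4][CH:1]=O>>C[C@:6](O)([CH:1]=O)[C:2](N)=[CH2:4]`, and the hydrogen member is `N/[C:2](=[CH:6]\O)[CH2:4][CH:1]=O>>N[C:2]([CH:6](O)[CH:1]=O)=[CH2:4]`. In both reactants the formyl carbon C1 is bonded to the methylene carbon C4, C4 is bonded to C2, and C2 is doubly bonded to C6. C2 bears the amino group, and C6 bears the hydroxyl group. In both products C1 sits on C6. Between reactant and product, C6-C1 forms and C4-C1 breaks, while C4-C2 rises to a double bond and C6-C2 drops to a single bond. The four reacting atoms C1, C4, C2 and C6 make a ring of four at the saddle point. The one group that varies stands on C6 itself, an atom that gains a bond: a methyl group in one reactant, `C/C(O)=C(/N)CC=O`, and a hydrogen in the other, `N/C(=C\O)CC=O`.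

A forecaster who saw only the structures weighed two effects. The forecaster reasoned that a methyl group on C6 should steady some positive character in the three-carbon unit, and it thought that this help would be slight beside that of the hydroxyl group. The forecaster argued that the methyl group would press against the incoming formyl group, and it reasoned that a carbon bound for four heavy substituents should be costly to bond to. The forecaster judged that the second effect would outweigh the first.

Now the energies need a convention: barriers are counted from the reactant as the data set optimised it on its own; unless something else is named they are given in electronic energy, in the gas phase, at B3LYP-D3/TZVP. The energies are the RGD1 data set's own, at B3LYP-D3/TZVP; the set assigned each saddle point to its reaction with a trained classifier and reports no path followed from any of them at a DFT level; bond orders and charges are ours, at B3LYP-D3(BJ)/def2-SVP on the data set's geometries. On which member has which barrier: the blind forecast that the hydrogen member would have the lower barrier does not hold: the barrier in electronic energy at B3LYP-D3/TZVP in the gas phase (above the reactant as the data set optimised it on its own) for the hydrogen member, 46.5 kcal/mol, is higher than that for the methyl member, 44.3 kcal/mol. From one member to the other, the calculation gives the following difference: the barrier in electronic energy at B3LYP-D3/TZVP in the gas phase (above the reactant as the data set optimised it on its own) of the methyl member lies 2.2 kcal/mol below that of the hydrogen member. On the size of the gap: the blind forecast of 2.5 kcal/mol for the gap by which the hydrogen member would lie below the other, both barriers taken in electronic energy at B3LYP-D3/TZVP in the gas phase (above the reactant as the data set optimised it on its own), came out 4.7 kcal/mol too large.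

Next set the two saddle points side by side. A word on the measure: by bond order is meant the Wiberg bond order in the IAO basis, at B3LYP-D3(BJ)/def2-SVP on the data set's geometries. The methyl group stands on C6. The bond to ask about is C6-C1, beside its counterpart C4-C1. In the calculation, at the transition state of the methyl member, C6-C1 is further along than C4-C1, and at the transition state of the hydrogen member, C4-C1 is less advanced than C6-C1. On the position of each saddle point, the transition state is central in both members. Across these measures, the two members are about the same in the mean share of their change in bond order that the two forming and breaking bonds have made, the share of its change in bond order that C6-C1 has made, the share of its change in bond order that C4-C1 has made and the synchronicity, all at the transition state. As for the product side, the reaction energy in electronic energy at B3LYP-D3/TZVP in the gas phase (between the molecules of the two sides, each as the data set optimised it on its own) for the hydrogen member, -1.6 kcal/mol, and that for the methyl member, -0.7 kcal/mol, are about the same.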